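The structures as drawn, `o1c2c(oc3c2cc(cc3)O)c(c2c1ccc(OC[CH:4]=[CH2:7])[c:2]2)=O>>c12c(=O)c3c(c4c(ccc(O)c4)o3)oc2ccc2[c:2]1[CH2:7][CH:4]CO2`, put an allyloxy group on the ring carbon next to C2, and C2 carries the unpaired electron of the reactant. The other neighbour of C2 is a ring-fusion carbon, which bears the carbonyl carbon. C4 and C7 are the alkene carbons of the allyl group, with C7 at its terminus. C7-C2 forms, C7-C4 becomes single, and the product carries its unpaired electron on C4. In kind, the step is an attack of an aryl radical on an allyl group that closes a six-membered ring.

The forecaster reasoned that the unpaired electron should sit in the ring plane, so the radical should be very reactive. The forecaster expected a strong new carbon-carbon bond and a weak pi bond lost, which should point to an early transition state. It thought the short tether would work against this, because the alkene would have to twist out of its preferred geometry. The forecaster argued that freezing the rotations of the allyl chain should add to the free energy. The forecaster expected a long forming bond, and the ring should pull it slightly shorter.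

Three pictures can now be set side by side. In the reactant the alkene carbons stand at a C7-C4 distance of 1.32 Å in the path's first minimum. The saddle point shows C7-C2 of length 2.33 Å in the transition structure, beside C7-C4 of length 1.35 Å at the saddle point. For the forming bond, the guess of 2.27 Å for C7-C2 is 0.06 Å shorter than the calculated value. The product has C7-C2 measuring 1.51 Å at the path's product end and a C7-C4 distance of 1.48 Å in the path's last minimum.

Next comes the height of the step, and for this, barriers start from the reactant-side minimum, in gas-phase free energy (low modes after Grimme, 1 atm and 298 K). The source of both geometries and energies is a neural network potential, OrbMol v2. The calculation yields a 4.3 kcal/mol barrier. The blind guess of 9.0 kcal/mol for the barrier lies 4.7 kcal/mol over the calculated value. The whole step carries a reaction energy that comes to -36.7 kcal/mol between the minima at either end. The path was traced from one initial conformer. The potential approximates ωB97M-V with def2-TZVPD.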